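A: The forecaster could see the structures, the bonds that change, the level and the medium. It could see no number of the calculation.

B: Then show me the drawing.

A: Here it is: `CC[c:4]1[n:5][n:1][n:9](C)[n:6]1>>CC[C:4]#[N+:6][N-:9]C.[N:5]#[N:1]`.

A: As drawn, from left to right, this step is a loss of dinitrogen from a 2,5-disubstituted tetrazole to a nitrile imine.

B: Read the structures for me.

A: The reactant is a five-membered ring of one carbon and four nitrogens. C4 carries the ethyl group and N9 carries the methyl group. Two bonds break, C4-N5 and N9-N1. N5 and N1 leave as dinitrogen, and C4 is triply bound to N6 in the other product, where N9 bears a negative formal charge and N6 a positive one.

B: What did the forecaster make of that?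

A: The forecaster reasoned that opening this ring would cost a good deal of stabilization. It reasoned that the nitrile imine would be a high-energy dipole. The forecaster concluded that the step should be clearly endothermic and that the transition state would be late.

B: And how would it reach a barrier?

A: The forecaster judged that this ring would open only on strong heating, and it guessed a barrier on those grounds.

B: What would it say about the geometry?

A: The forecaster expected both breaking bonds to be considerably stretched. It reasoned that C4-N5 should be the longer of the two because carbon-nitrogen single bonds would start longer.

B: Good, now the calculation. What is the ground for the energies?

A: Here it is: barriers are counted from the reactant at its lowest located minimum; unless something else is named they are given in enthalpy, in the gas phase, at ωB97M-V/def2-TZVP//B3LYP-D3(BJ)/def2-SVP.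

B: How do the two sides of the equation compare?

A: The calculation has a reaction energy of 24.5 kcal/mol in enthalpy between the separate, relaxed molecules of the two sides at ωB97M-V/def2-TZVP//B3LYP-D3(BJ)/def2-SVP in the gas phase.

B: And the climb?

A: It comes out as a barrier in enthalpy above the reactant at its lowest located minimum at ωB97M-V/def2-TZVP//B3LYP-D3(BJ)/def2-SVP in the gas phase that comes to 47.9 kcal/mol. The blind forecast of 43.0 kcal/mol for the barrier in enthalpy above the reactant at its lowest located minimum at ωB97M-V/def2-TZVP//B3LYP-D3(BJ)/def2-SVP in the gas phase lies 4.9 kcal/mol under the calculated value.

B: What kind of saddle point is this?

A: The structure has a single imaginary frequency of 433i cm-1, and the path runs in one stage.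

B: Take the carbon-nitrogen bond.

A: The optimised structures have C4-N5 measuring 1.36 Å at the reactant end of the path and C4-N5 measuring 1.82 Å at the transition state. The forecast of 2.15 Å for C4-N5 is 0.33 Å longer than the calculated value.

B: And the nitrogen-nitrogen bond in the ring?

A: The same pair of structures has N9-N1 measuring 1.33 Å at the reactant end of the path and N9-N1 measuring 2.14 Å at the transition state. The forecast of 2.05 Å for N9-N1 is 0.09 Å shorter than the calculated value and counts as a hit. The guess that C4-N5 would be the longer of the two at the transition state does not hold.

B: How do the bonds stand electronically at that point?

A: A word on the terms: charges are IAO charges and bond orders are Wiberg bond orders in the IAO basis, at B3LYP-D3(BJ)/def2-SVP. The calculation shows a C4-N5 bond order of 0.51 at the transition state and an N9-N1 bond order of 0.35.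

B: What of the bonds in the two products?

A: In the same structure we find a C4-N6 bond order of 1.91 at the transition state and an N1-N5 bond order of 2.50.

B: Where is the charge on the ring nitrogens?

A: The computed values are a charge of 0.14 e on N9 at the reactant end of the path and a charge of -0.18 e on N9 at the transition state. For a nitrogen of the departing dinitrogen they are a charge of -0.22 e on N5 at the reactant end of the path and a charge of -0.07 e on N5 at the transition state.

B: What does the imaginary mode move?

A: C4-N5 makes up 82% of the stretching of the two breaking bonds in the imaginary mode, and N9-N1 makes up 18% of the stretching of the two breaking bonds in the imaginary mode.

B: How far have the two breaking bonds come?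

A: C4-N5 has made 62% of its change in bond order at the transition state, and N9-N1 has made 74% of its change in bond order. On average the two breaking bonds stand at 68% of their change in bond order. The calculation adds a synchronicity of 0.92 at the transition state.

B: So where on the path does the saddle point stand?

A: The blind forecast that the transition state would be late holds: this is a late transition state.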